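`CCCC[C:6]([C@H]1O[C@H]1C(=O)N(C)C)=[O:3].[RuH2:4]<-1<-2(<-[P](c3ccccc3)(c3ccccc3)CC[NH:1]2CC[P]1(c1ccccc1)c1ccccc1)<-[C-]#[O+]`

The organic partner is a ketone, with C6 double-bonded to O3 and flanked by a butyl group and an epoxide ring that carries a dimethylamide. In the drawing this epoxy ketone stands apart from the ruthenium pincer hydride, bound to no metal: `CCCC[C:6]([C@H]1O[C@H]1C(=O)N(C)C)=[O:3].[RuH2:4]<-1<-2(<-[P](c3ccccc3)(c3ccccc3)CC[NH:1]2CC[P]1(c1ccccc1)c1ccccc1)<-[C-]#[O+]>>CCCC[C@H:6]([C@H]1O[C@H]1C(=O)N(C)C)[O-:3].[RuH+:4]<-1<-2(<-[P](c3ccccc3)(c3ccccc3)CC[NH:1]2CC[P]1(c1ccccc1)c1ccccc1)<-[C-]#[O+]`. The two molecules form a single complex at the start. The step is the shift of a hydride from a pincer complex of ruthenium to a carbonyl group, as far as the ion pair. At the start Ru4 holds carbon monoxide and an amine pincer with two diphenylphosphino arms. Besides H4, Ru4 carries a second hydride, and N1 carries H1. A neural network potential named OrbMol v2 provided the energies and structures. In the drawing C6-H4 forms, and Ru4-H4 breaks.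

The forecaster saw the drawing, the kind of step, the method and a note on the starting form, but no number. The forecaster judged the metal electron-rich, with the phosphine arms and the amine donating strongly and the second hydride loosening Ru4-H4, and it reasoned that H4 would go as a strongly hydridic hydrogen. It expected H1 on N1 to hold O3 by a hydrogen bond, keeping the ketone in place and easing the charge as it gathered on oxygen, with the transfer running outer-sphere and no prior attachment of the ketone to the metal. It judged C6 activated, as the neighbouring epoxide and amide pull electron density away while the butyl chain adds little hindrance, and it therefore expected a modest barrier, with some cost for reorganising a start that was probably a hydrogen-bonded complex already. It named charge separation, with nothing around to shelter the ions, as the main cost, but it reasoned that the alkoxide stayed tightly paired with the cationic metal fragment through H1 and perhaps leaned toward the opened site on Ru4, which led it to a moderately uphill step and not a severe one. Because the step was uphill, it expected a somewhat late saddle point, with Ru4-H4 clearly stretched and C6-H4 still short of a finished bond.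

OrbMol v2 was fitted to ωB97M-V/def2-TZVPD; a small network taught at this level on like steps corrected its electronic energies. Zero-point energy is not part of the electronic energies, while a hydrogen moves in this step. Energies are gas-phase electronic energy, measured from the starting form. The path climbs to a saddle point 8.0 kcal/mol above the start. The start is one located arrangement of the partners, in one conformer, which need not be the lowest. The forecast of 12.0 kcal/mol for the barrier was 4.0 kcal/mol too high. The end lies 6.1 kcal/mol above the start. The guess for end minus start, 6.0 kcal/mol, was 0.1 kcal/mol too low. The ions then face a barrier that comes to 1.9 kcal/mol for the way back. In one direction, forward or back, the barrier is near the method's error.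

Now the geometry. C6-H4 comes to 1.58 Å at the transition state. The guess for C6-H4 at the transition state, 1.50 Å, was 0.08 Å too short. At the transition state Ru4-H4 reads 1.76 Å. For Ru4-H4 at the transition state the guess was 1.84 Å, 0.08 Å too long. At the saddle point N1-H1 measures 1.03 Å, and at the saddle point O3···H1 is 2.26 Å. At the saddle point O3-C6 is 1.25 Å. The angle Ru4-H4-C6 measures 145° at the transition state, and the angle N1-H1-O3 measures 133° in the transition state. Ru4-N1 stands at 2.18 Å in the transition structure. At the end H1 is still on N1 and holds O3, and the two ions lie together as a pair. At the end H4 still bridges to Ru4, though no bond is drawn. No bond lengths are given for the start and the end, as too few were checked. Just this one step of the cycle was calculated.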